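`Cl[C:7]#[N+:9][O-:5].O=C(OCc1ccccc1)[CH:2]=[CH2:6]`

Bonds to make in this step: C7-C2 and O5-C6, as drawn in `Cl[C:7]#[N+:9][O-:5].O=C(OCc1ccccc1)[CH:2]=[CH2:6]>>O=C(OCc1ccccc1)[C@H:2]1[C:7](Cl)=[N:9][O:5][CH2:6]1`. As drawn, from left to right, this step is a 1,3-dipolar cycloaddition of a nitrile oxide to an alkene.

Now the drawing, atom by atom. In `[O-:5][N+:9]#[C:7]Cl`, C7 carries the chlorine and is triple-bonded to N9; N9 has the formal plus charge and is bonded to O5, which has the formal minus charge. In `[CH2:6]=[CH:2]C(=O)OCc1ccccc1`, C2 carries the benzyl ester group and C6 is the methylene end of the double bond C2-C6. Both new bonds reach across from one molecule to the other: C7 takes C2 and O5 takes C6. The chain C7, N9, O5 then closes on C2 and C6, so a ring of five atoms appears in `O=C(OCc1ccccc1)[C@@H:2]1[CH2:6][O:5][N:9]=[C:7]1Cl`. No bond has to break outright as drawn. C2-C6 drops to a single bond. C7-N9 is drawn triple in the left-hand molecule and double in the ring, and the two formal charges are gone there. The chlorine stays on C7 and the ester group stays on C2.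

That is all the drawing gives me. The energy profile and the state of the new bonds along the way have to come from the calculation.

Conventions, so I keep them straight later: what follows is electronic energy at B3LYP-D3(BJ)/def2-SVP in the gas phase wherever nothing else is named, with each barrier counted from the complex of the two partners. For the bonds, the bond orders are of Wiberg's kind, in the IAO basis and the charges are IAO charges.

Where does the transition state lie? The transition state comes at 34% of the stretch of the path in which the bonds change. The atoms to look at there are C7 and C2, and O5 and C6, the pairs of the two new bonds: 34% into the stretch of the path in which the bonds change, the electronic energy at B3LYP-D3(BJ)/def2-SVP in the gas phase stands at 9.9 kcal/mol above the complex of the two partners; C7-C2 is 2.30 Å long (bond order 0.23), O5-C6 is 2.26 Å long (0.24).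

How high is the climb from the complex? The calculation gives a barrier in electronic energy above the complex of the two partners at B3LYP-D3(BJ)/def2-SVP in the gas phase that comes to 9.9 kcal/mol. Right beside it stands a barrier in electronic energy above the complex of the two partners at ωB97M-V/def2-TZVP//B3LYP-D3(BJ)/def2-SVP in the gas phase that comes to 12.8 kcal/mol.

And what do the bond orders alone say about where the transition state stands? The two forming bonds have made 25% of their change in bond order at the transition state, on average: by that measure (under 40% early, over 60% late) it is early; where it lies on the way, in per cent of the stretch, is another measure. The path runs in one stage.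

Then C7-C2 and O5-C6 on the other side of the transition state: 76% into the stretch of the path in which the bonds change, the electronic energy at B3LYP-D3(BJ)/def2-SVP in the gas phase stands at 11.9 kcal/mol below the complex of the two partners; C7-C2 is 1.81 Å long (bond order 0.76), O5-C6 is 1.84 Å long (0.71).

The point at 76% of that stretch is not the path's end: its energy stands 29.4 kcal/mol above the minimum at the product end of the path. The step has a reaction energy in electronic energy between the minima at the two ends of the path at B3LYP-D3(BJ)/def2-SVP in the gas phase that comes to -41.3 kcal/mol. For steps of this kind the more reliable ωB97M-V/def2-TZVP puts the reaction energy about 10 kcal/mol lower than B3LYP-D3(BJ)/def2-SVP does, which would make it about -51 kcal/mol for this step.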